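`CC[n:2]1[n:4][c:1](-c2ccc([N+](=O)[O-])cc2)[o:6][c:3]1=O`

The carbon C1 carries a nitrophenyl group and is also bonded to the ring oxygen O6 and to N4. The ring nitrogen N2 carries an ethyl group. C3 is a carbonyl carbon set between N2 and O6, and N4 joins N2 to C1 and bears no substituent. The ring as drawn is five-membered. Written in full, the step is `CC[n:2]1[n:4][c:1](-c2ccc([N+](=O)[O-])cc2)[o:6][c:3]1=O>>CC[N-:2][N+:4]#[C:1]c1ccc([N+](=O)[O-])cc1.O=[C:3]=[O:6]`.

The step drawn here, read from left to right, is a loss of carbon dioxide from a 1,3,4-oxadiazol-2(3H)-one to a nitrile imine.

Two bonds break as drawn, C1-O6 and N2-C3. C3 departs with O6 and its carbonyl oxygen as carbon dioxide, while N2, N4 and C1 remain as a chain carrying the ethyl and nitrophenyl groups.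

The forecaster reasoned that carbon dioxide would be a very stable leaving group. It reasoned that the delocalization of the ring would be lost and that a high-energy dipole would form. The forecaster concluded that these costs should outweigh the gain from carbon dioxide, so that the step would be uphill in electronic energy. The forecaster expected a barrier above the reaction energy because losing carbon dioxide from such a ring should demand high thermal energy.

Turning to the energies, what follows is electronic energy at ωB97M-V/def2-TZVP on geometries from B3LYP-D3(BJ)/def2-SVP in the gas phase wherever nothing else is named, with each barrier counted from the reactant at its lowest located minimum. For the saddle point, the calculation finds a barrier in electronic energy above the reactant at its lowest located minimum at ωB97M-V/def2-TZVP//B3LYP-D3(BJ)/def2-SVP in the gas phase that comes to 62.5 kcal/mol. As to the climb, the blind forecast of 47.0 kcal/mol for the barrier in electronic energy above the reactant at its lowest located minimum at ωB97M-V/def2-TZVP//B3LYP-D3(BJ)/def2-SVP in the gas phase lies 15.5 kcal/mol under the calculated value.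

That bare value is one of several that describe this same saddle point. Zero-point energy comes next, with a barrier in electronic energy with zero-point energy above the reactant at its lowest located minimum at ωB97M-V/def2-TZVP//B3LYP-D3(BJ)/def2-SVP in the gas phase that comes to 59.3 kcal/mol.

The enthalpy of activation is the enthalpy difference between the saddle point and the reactant, which counts the zero-point and thermal vibrational energy on top of the electronic energy. In these terms the step has a barrier in enthalpy above the reactant at its lowest located minimum at ωB97M-V/def2-TZVP//B3LYP-D3(BJ)/def2-SVP in the gas phase that comes to 59.9 kcal/mol. Free energy then brings a barrier in free energy (harmonic, 1 atm) above the reactant at its lowest located minimum at ωB97M-V/def2-TZVP//B3LYP-D3(BJ)/def2-SVP in the gas phase that comes to 57.8 kcal/mol. The other standard state gives a barrier in free energy (harmonic, 1 M) above the reactant at its lowest located minimum at ωB97M-V/def2-TZVP//B3LYP-D3(BJ)/def2-SVP in the gas phase that comes to 57.8 kcal/mol. The treatment of the low modes brings a barrier in free energy (low modes after Grimme, 1 atm) above the reactant at its lowest located minimum at ωB97M-V/def2-TZVP//B3LYP-D3(BJ)/def2-SVP in the gas phase that comes to 58.4 kcal/mol. With that treatment and the other standard state, the calculation arrives at a barrier in free energy (low modes after Grimme, 1 M) above the reactant at its lowest located minimum at ωB97M-V/def2-TZVP//B3LYP-D3(BJ)/def2-SVP in the gas phase that comes to 58.4 kcal/mol.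

The count can also start from the minimum at the reactant end of the path, which gives a barrier in electronic energy above the minimum at the reactant end of the path at ωB97M-V/def2-TZVP//B3LYP-D3(BJ)/def2-SVP in the gas phase that comes to 62.5 kcal/mol.

The path ends with a 48.8 kcal/mol reaction energy in electronic energy between the minima at the two ends of the path at ωB97M-V/def2-TZVP//B3LYP-D3(BJ)/def2-SVP in the gas phase. The same two minima give a 42.1 kcal/mol reaction energy in electronic energy between the minima at the two ends of the path at B3LYP-D3(BJ)/def2-SVP in the gas phase. The separated products come with a 54.1 kcal/mol reaction energy in electronic energy between the separate, relaxed molecules of the two sides at ωB97M-V/def2-TZVP//B3LYP-D3(BJ)/def2-SVP in the gas phase. The blind forecast of 26.0 kcal/mol for the reaction energy in electronic energy between the separate, relaxed molecules of the two sides at ωB97M-V/def2-TZVP//B3LYP-D3(BJ)/def2-SVP in the gas phase lies 28.1 kcal/mol under the calculated value.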